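Do the two new bonds of this ring closure grow at one pace, or does one run ahead of the other? The step as drawn: `C[C:7](C)=[N+:8]=[N-:6].C1CC[C:4](=[S:9])C1>>C[C:7]1(C)[N:8]=[N:6][C:4]2(CCCC2)[S:9]1`.

As drawn, from left to right, this step is a 1,3-dipolar cycloaddition of a diazo compound to a thiocarbonyl group.

Partner A is `C[C:7](C)=[N+:8]=[N-:6]`, which bears N6, C7 and N8, and partner B is `[S:9]=[C:4]1CCCC1`, which bears C4 and S9.

Reading the drawing: C7 carries two methyl groups and is joined to N8, and N6 is the terminal nitrogen. C4 belongs to a five-membered carbon ring and holds S9 by a double bond. Two bonds form, C7-S9 and N6-C4. The product has a new five-membered ring running through C7, N8, N6, C4 and S9, and C4 is shared between both rings. S9-C4 drops to a single bond. C7-N8 drops to a single bond as well. In the product, C7 is bonded to two methyl carbons, N8 and S9, while C4 is bonded to two ring carbons, N6 and S9. Open for now: which partner hands electrons to the other, what does bending each one cost, how high is the climb, and where does the step end?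

Start with the geometry of the transition state. The optimised structure has 2.50 Å for C7-S9 and 2.25 Å for N6-C4 at the transition state. The finished ring has a C7-S9 distance of 1.86 Å at the product end of the path and an N6-C4 distance of 1.48 Å. One of these bonds ends on sulfur and the other on nitrogen, and to compare them I need a common scale. The bond orders are of Wiberg's kind, in the IAO basis and the charges are IAO charges, at B3LYP-D3(BJ)/def2-SVP.

How far has each new bond come? The bond order of C7-S9 at the transition state, 0.29, and that of N6-C4, 0.30, are about the same. N6-C4 and C7-S9 are about equally far along at the transition state, and on average the two forming bonds stand at 29% of their change in bond order at the transition state. Along the path C7-S9 and N6-C4 change together, and the path runs in one stage. Where between the two ends does that put the transition state? This is an early transition state.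

What about the bonds that weaken? The same structure carries a bond order of 1.54 for S9-C4 at the transition state, a bond order of 1.32 for C7-N8 and a bond order of 2.24 for N8-N6.

Energies come in from here. Unless something else is named, an energy here is a free energy (harmonic, 1 M) at ωB97X-D/def2-TZVP on geometries from B3LYP-D3(BJ)/def2-SVP in the gas phase and a barrier is counted from the complex of the two partners.

Which partner gives electrons? Partner A has given up 0.18 e of charge at the transition state, and partner B has taken up 0.18 e of charge at the transition state. Atom by atom, C4 shows a charge of -0.02 e on C4 at the reactant end of the path and then a charge of -0.08 e on C4 at the transition state. On the orbital side, the gap from the HOMO of partner A to the LUMO of partner B at B3LYP-D3(BJ)/def2-SVP, 3.5 eV, is smaller than the gap from the HOMO of partner B to the LUMO of partner A at B3LYP-D3(BJ)/def2-SVP, 4.7 eV.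

What does it cost to bend each partner into shape? The electronic distortion energy of partner B at B3LYP-D3(BJ)/def2-SVP in the gas phase, 5.0 kcal/mol, is smaller than that of partner A, 12.7 kcal/mol. Once bent, the two meet with an electronic interaction energy of -20.1 kcal/mol between the two distorted partners at the transition state at B3LYP-D3(BJ)/def2-SVP in the gas phase.

How high is the climb? The step has a barrier that comes to 12.1 kcal/mol above the complex of the two partners, in free energy (harmonic, 1 M) at ωB97X-D/def2-TZVP//B3LYP-D3(BJ)/def2-SVP in the gas phase.

And where does it end? Last comes a reaction energy that comes to -23.9 kcal/mol between the minima at the two ends of the path, in free energy (harmonic, 1 M) at ωB97X-D/def2-TZVP//B3LYP-D3(BJ)/def2-SVP in the gas phase.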